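`c1csc([C:6]#[N+:9][O-:4])c1.C1CC1[CH:5]=[CH2:3]`

Two bonds to make, C6-C5 and O4-C3, in `c1csc([C:6]#[N+:9][O-:4])c1.C1CC1[CH:5]=[CH2:3]>>c1csc([C:6]2=[N:9][O:4][CH2:3][C@@H:5]2C2CC2)c1`. The step drawn here, read from left to right, is a 1,3-dipolar cycloaddition of a nitrile oxide to an alkene. Partner A is `[O-:4][N+:9]#[C:6]c1cccs1`, which bears O4, C6 and N9, and partner B is `[CH2:3]=[CH:5]C1CC1`, which bears C3 and C5.

Nothing breaks outright in the drawing: C5-C3 drops to a single bond, and C6-N9 goes from triple to double. O4-N9 is drawn single on both sides. What sits around the reacting atoms? In partner A, C6 carries the five-membered sulfur ring, and N9 links C6 to O4; N9 has the formal positive charge and O4 the formal negative one. In partner B, C5 carries the cyclopropyl ring and C3 is the bare methylene end. The product has a five-membered ring made of C6, N9, O4, C3 and C5, and both formal charges are gone.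

Open questions: how long are the new bonds at the saddle point, how far has each come, which orbital pair lies closer, what does bending each partner cost, how high is the barrier, and where does the step end?

Geometry now. The saddle point has a single imaginary frequency of 404i cm-1, along with 2.21 Å for C6-C5 and 2.25 Å for O4-C3 at the transition state. For comparison, the finished ring has a C6-C5 distance of 1.52 Å at the product end of the path and an O4-C3 distance of 1.44 Å.

How far have the bonds come? The bond orders are of Wiberg's kind, in the IAO basis and the charges are IAO charges, at B3LYP-D3(BJ)/def2-SVP. The bond order of C6-C5 at the transition state, 0.29, and that of O4-C3, 0.25, are about the same. C6-C5 has covered 30% of the way to its product bond order at the transition state, and O4-C3 has covered 27% of the way to its product bond order. The bonds already present at the saddle point show a bond order of 2.02 for C6-N9, a bond order of 1.61 for C5-C3 and a bond order of 1.41 for O4-N9.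

Where on the path does that put us? On average the two forming bonds stand at 29% of their change in bond order. This is an early transition state, and the path has a single stage.

Which way do electrons go between the partners? The gap from the HOMO of partner A to the LUMO of partner B at B3LYP-D3(BJ)/def2-SVP, 6.7 eV, is larger than the gap from the HOMO of partner B to the LUMO of partner A at B3LYP-D3(BJ)/def2-SVP, 4.8 eV. Charges at the two ends of the new bonds are the next thing to check. C3 carries -0.31 e on C3 at the reactant end of the path, then -0.24 e on C3 at the transition state. O4 carries -0.35 e on O4 at the reactant end of the path, then -0.30 e on O4 at the transition state.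

On to energies. Energies are given in electronic energy at ωB97M-V/def2-TZVP//B3LYP-D3(BJ)/def2-SVP in the gas phase and a barrier is counted from the complex of the two partners, unless something else is named.

What does it cost to bend each partner into shape? The electronic distortion energy of partner B at B3LYP-D3(BJ)/def2-SVP in the gas phase, 5.7 kcal/mol, is smaller than that of partner A, 20.6 kcal/mol. Once bent, the partners attract each other, with an electronic interaction energy of -15.9 kcal/mol between the two distorted partners at the transition state at B3LYP-D3(BJ)/def2-SVP in the gas phase.

How high is the barrier, and how much does the answer depend on the method? One set of structures, the saddle point and the minima on both sides as optimised at B3LYP-D3(BJ)/def2-SVP, gives a barrier in electronic energy above the complex of the two partners in the gas phase of 17.1 kcal/mol at B3LYP-D3(BJ)/def2-SVP, 19.9 kcal/mol at M06-2X/6-31G(d), 22.7 kcal/mol at M06-2X/def2-TZVP, 19.9 kcal/mol at ωB97X-D/def2-SVP and 19.3 kcal/mol at ωB97M-V/def2-TZVP.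

Where does the step end? The calculation gives a reaction energy of -44.2 kcal/mol at ωB97M-V/def2-TZVP//B3LYP-D3(BJ)/def2-SVP in the gas phase, in electronic energy, between the minima at the two ends of the path.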